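`COC(=O)[C:5]1=[CH:2][C@@H:3]2[C@@H](C=O)[C@H](C)[C@H:8]1[O:7][C:9]2=O`

Let us read the groups off the board as we draw them. C5 carries the methyl ester and is double-bonded to C2. C3 carries the lactone carbonyl carbon C9, and C8 carries the ring oxygen O7, with O7 and C9 joined to each other as a bridge. C5 is bonded directly to C8. The neighbour of C3 bears a formyl group and the neighbour of C8 bears a methyl group, and those two neighbours are bonded to each other.

We write the step out in full: `COC(=O)[C:5]1=[CH:2][C@@H:3]2[C@@H](C=O)[C@H](C)[C@H:8]1[O:7][C:9]2=O>>COC(=O)[C:5]1=[CH:8][C@@H](C)[C@H](C=O)[CH:3]=[CH:2]1.O=[C:9]=[O:7]`.

As drawn, from left to right, this step is a retro-Diels-Alder loss of carbon dioxide from the bicyclic adduct of a 2-pyrone and an alkene.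

Two bonds break, C3-C9 and C8-O7, and C9 leaves with O7 inside carbon dioxide. In the six-membered ring that stays behind, C3-C2 rises to a double bond, C5-C8 rises to a double bond, and C2-C5 drops to a single bond; in the departing carbon dioxide, O7-C9 rises to a double bond.

What should we make of this from the structures alone? The forecaster pictured a single concerted stage through one transition state. The forecaster expected C8-O7 to lengthen ahead of C3-C9. It reasoned that a polar carbon-oxygen bond should stretch more readily than a carbon-carbon bond. It also reasoned that developing conjugation of C8 with C5 and the ester group should help that cleavage. The forecaster reasoned that forming carbon dioxide and a conjugated diene should make the step strongly exothermic, and it expected an early transition state from that. The forecaster argued that the ester group should lower the barrier somewhat, and it guessed a number for that barrier.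

Now for the calculation, and our conventions go on the board: energies are given in electronic energy at B3LYP-D3(BJ)/def2-SVP in the gas phase, unless something else is named, and a barrier is counted from the minimum at the reactant end of the path, and by bond order is meant the Wiberg bond order in the IAO basis.

We put our finger on C3-C9 and C8-O7. 2% into the stretch of the path in which the bonds change, the electronic energy at B3LYP-D3(BJ)/def2-SVP in the gas phase stands at 9.2 kcal/mol above the minimum at the reactant end of the path; C3-C9 is 1.54 Å long (bond order 0.91), C8-O7 is 1.60 Å long (0.82).

Where along this stretch does the transition state lie? The transition state comes at 52% of the stretch of the path in which the bonds change.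

How high is the climb to it? The calculation gives a barrier in electronic energy above the minimum at the reactant end of the path at ωB97M-V/def2-TZVP//B3LYP-D3(BJ)/def2-SVP in the gas phase that comes to 37.7 kcal/mol. Beside it we write a barrier in electronic energy above the minimum at the reactant end of the path at B3LYP-D3(BJ)/def2-SVP in the gas phase that comes to 31.5 kcal/mol. The blind forecast of 33.0 kcal/mol for the barrier in electronic energy above the minimum at the reactant end of the path at B3LYP-D3(BJ)/def2-SVP in the gas phase came out 1.5 kcal/mol too high, which counts as a hit.

Do C8-O7 and C3-C9 change together or one after the other? C8-O7 reaches half of its change at 40% of the stretch of the path in which the bonds change, and C3-C9 reaches half of its change at 57% of that stretch. On the sequence, the blind forecast that C8-O7 would change before C3-C9 along the path holds: along the path C8-O7 changes before C3-C9.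

How do the two bonds compare at the saddle point itself? At the transition state, C8-O7 is further along than C3-C9. The blind forecast that the transition state would be early does not hold: judged by how far the bond changes have come at the transition state, 55% on average (under 40% early, over 60% late), the transition state is central; the per cent of the stretch says where it lies on the way, which is another measure. As for the shape of the path, the blind forecast that the path would run in one stage holds: the path has a single stage.

We return to C3-C9 and C8-O7 once more. 97% into the stretch of the path in which the bonds change, the electronic energy at B3LYP-D3(BJ)/def2-SVP in the gas phase stands at 11.9 kcal/mol above the minimum at the reactant end of the path; C3-C9 is 2.40 Å long (bond order 0.08), C8-O7 is 2.43 Å long (0.03). The point at 97% of that stretch is not the path's end: its energy stands 20.4 kcal/mol above the minimum at the product end of the path. The step has a -8.5 kcal/mol reaction energy in electronic energy between the minima at the two ends of the path at B3LYP-D3(BJ)/def2-SVP in the gas phase.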